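What can be read off the drawing before any number is asked for? The reactant `C[C:7]1(C)O[CH:4]=[CH:3][C:5]1=O` is a ring of five atoms. C7 carries two methyl groups and is bonded to the ring oxygen on one side and to the carbonyl carbon C5 on the other. C4 sits on the other side of that same oxygen and is drawn with a double bond to C3, which in turn is bonded to C5. In the product `C[C:7]1(C)O[C@@H:4]1[CH:3]=[C:5]=O` the oxygen, C7 and C4 make a ring of three atoms, and C3 and C5 hang outside it as a ketene. So C7-C5 breaks and C7-C4 forms. C4-C3 drops to a single bond, and C5-C3 rises to a double bond. At the transition state the reacting atoms C7, C4, C3 and C5 form a ring of four atoms.

What would one say from the structures alone? The forecaster reasoned that the reactant has a conjugated enone and that the product gives it up for a small ring and a ketene. It reasoned that the product should therefore lie above the reactant, so that the transition state should be late. The forecaster thought C7-C5 the weakest link, since the two methyl groups should steady whatever character develops on C7. It therefore expected C7-C5 to stretch first and C7 to swing onto C4 only afterwards, in an opening stage and a closing stage over a single saddle point. For the barrier, the forecaster reasoned that the cost of a broken carbon-carbon bond and of lost conjugation would be partly offset by the methyl groups and the oxygen lone pairs.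

Before any of this can be checked, the conventions have to be fixed: what follows is electronic energy at B3LYP-D3(BJ)/def2-SVP in the gas phase wherever nothing else is named, with each barrier counted from the minimum at the reactant end of the path. Likewise, by bond order is meant the Wiberg bond order in the IAO basis, by charge the IAO charge.

Where do C7 and its two partners stand on the way up, and what has been paid there? In the calculation, 27% into the stretch of the path in which the bonds change, the electronic energy at B3LYP-D3(BJ)/def2-SVP in the gas phase stands at 54.6 kcal/mol above the minimum at the reactant end of the path; C7-C4 is 2.09 Å long (bond order 0.04), C7-C5 is 1.99 Å long (0.66).

The next thing to know is where the top of the path lies. Along the computed path, the transition state comes at 58% of the stretch of the path in which the bonds change. How high is that top? The path's own level has a barrier of 86.2 kcal/mol in electronic energy above the minimum at the reactant end of the path at B3LYP-D3(BJ)/def2-SVP in the gas phase. Does a second level on the same geometries tell a different height? It yields a barrier of 87.5 kcal/mol in electronic energy above the minimum at the reactant end of the path at ωB97M-V/def2-TZVP//B3LYP-D3(BJ)/def2-SVP in the gas phase. Set against that height, the blind forecast of 54.0 kcal/mol for the barrier in electronic energy above the minimum at the reactant end of the path at B3LYP-D3(BJ)/def2-SVP in the gas phase was 32.2 kcal/mol too low.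

What does the molecule look like beyond the top, on the product side? There, 75% into the stretch of the path in which the bonds change, the electronic energy at B3LYP-D3(BJ)/def2-SVP in the gas phase stands at 78.7 kcal/mol above the minimum at the reactant end of the path; C7-C4 is 1.76 Å long (bond order 0.73), C7-C5 is 2.35 Å long (0.11).

Three questions remain. On the place of the saddle point, the blind forecast that the transition state would be late holds: judged by how far the bond changes have come, the transition state is late. The forecast that the path would run in two stages does not hold: along the path the bonds change in one stage. As to the sequence of the two bonds at C7, the forecast that C7-C5 would change before C7-C4 along the path has the numbers leaning its way: they put C7-C5 ahead, though not by enough on every measure for a firm call.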